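Which bonds have to be made and broken in `C[Si](C)(C)C[C@H:3]1[C:7](=O)[CH:2]=[C:4]1Cl>>C[Si](C)(C)C/[CH:3]=[C:4](\Cl)[CH:2]=[C:7]=O`? C7-C3 breaks, and no new bond joins atoms that stand apart in the reactant.

As drawn, from left to right, this step is an electrocyclic ring opening of a cyclobutenone to a vinylketene.

What does the breaking bond hold together? In the reactant, C3, C7, C2 and C4 form a four-membered ring. C7 is the carbonyl carbon, C2 carries one hydrogen and C4 carries the chlorine, with a double bond between C2 and C4. C3 is a stereocentre: it carries one hydrogen and a methylene group that leads to a silicon with three methyl groups.

What do these atoms become? In the open chain of the product, C4-C3 rises to a double bond, C2-C4 drops to a single bond and C7-C2 rises to a double bond. C7 is now the ketene carbon, double-bonded to both C2 and oxygen. The drawing places the trimethylsilylmethyl group on C3 and the chlorine on C4 on the same side of the double bond between them, and C3 is no longer a stereocentre.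

The structures are the gas-phase ones throughout, and a solvent model is laid on them in single-point calculations; barriers are heights above the reactant at its lowest located minimum; every barrier here is an electronic energy at B3LYP-D3(BJ)/def2-SVP. The barrier of this step is 21.4 kcal/mol in the gas phase, 22.4 kcal/mol in a conductor-like polarizable continuum model of acetonitrile; that makes a shift of +1.0 kcal/mol. With 919 steps of this class counted, the median of the shifts is +1.4 kcal/mol, and +0.4 kcal/mol to +2.1 kcal/mol is the span of eight in ten; this step is one of the counted; it lies within that span. With a further step of the class in view, add 1.4 kcal/mol to its barrier in the gas phase to estimate the one in the conductor-like model of acetonitrile; the margin on that is 1.0 kcal/mol, the span's greatest distance from the median; the margin is on the shift alone, not on how true the continuum model is; with 1.0 kcal/mol of margin on 1.4 kcal/mol, eight cases of ten share the sign of the shift, while its size runs from +0.4 kcal/mol to +2.1 kcal/mol. Worked through for this step, 21.4 kcal/mol plus 1.4 kcal/mol equals 22.8 kcal/mol; computed in the conductor-like model of acetonitrile, the barrier is 22.4 kcal/mol, so that 0.4 kcal/mol lies between the two, inside the margin; with nothing added the gap would be 1.0 kcal/mol.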